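Start with the bonds to make and break, labelled on the atoms in this drawing: `CCc1ccc[n:7][c:5]1[N:2]=[N+:8]=[N-:9]>>CCc1ccc[n:7]2[c:5]1[n:2][n:8][n:9]2`. The step drawn here, read from left to right, is an azide-tetrazole ring closure. One bond has to be made, N7-N9, from the ring nitrogen N7 to the end nitrogen N9 of the azide, and the drawing marks none to break. The left side is one molecule, `CCc1ccc[n:7][c:5]1[N:2]=[N+:8]=[N-:9]`: a pyridine ring with an azide group on C5, the chain of three nitrogens running N2, N8, N9 outward from that carbon. In this chain N8 carries the formal positive charge and N9 the formal negative charge, while N7 is drawn uncharged. An ethyl group sits on the ring carbon next to C5. The right side is also one molecule, `CCc1ccc[n:7]2[n:9][n:8][n:2][c:5]12`, and it is drawn with no formal charges at all. It is a bicycle: a five-membered ring of four nitrogens and one carbon, fused onto the six-membered ring. N7 now carries three ring bonds where it had two. C5-N2, drawn single in the azide, and N8-N9, drawn double there, are both ring bonds of the product, with no fixed single or double written for them. The two sides hold the same atoms. Throughout this class one molecule becomes another; each reaction energy is the difference between the reactant and the product, each at its lowest located minimum: what the product side has, less what the reactant side has; a single level serves throughout, B3LYP-D3(BJ)/def2-SVP in the gas phase, for geometries and harmonic frequencies too; 298.15 K, every species an ideal gas at 1 atm. This step's reaction energy is -0.3 kcal/mol in electronic energy and 1.7 kcal/mol in free energy: a correction of +2.0 kcal/mol. By itself the entropy term is +1.7 kcal/mol: no molecule is gained or lost, so little free motion is traded for vibration or back; zero-point energy and thermal enthalpy make up the other +0.3 kcal/mol of the correction. Leaving the class aside and counting all 14,077 computed steps in which one molecule becomes another, none larger than 26 non-hydrogen atoms, the corrections have their median at 0.0 kcal/mol; -1.7 kcal/mol to +2.8 kcal/mol holds four in five; where no class is known, nothing is added to the electronic reaction energy; keep a margin of 2.8 kcal/mol. The 401 steps counted for this class have their median correction at +2.2 kcal/mol, and four in five of the corrections lie between +1.9 kcal/mol and +2.7 kcal/mol; this step's own correction lies inside that range. For a further step of the class: add 2.2 kcal/mol to its electronic reaction energy to obtain the one in free energy; margin 0.5 kcal/mol, as far as that range reaches from the median; the margins told here describe the correction's spread, not the reaction energy's accuracy. Worked on this step, the rule by the count of molecules keeps -0.3 kcal/mol; computed: 1.7 kcal/mol; 2.0 kcal/mol apart, inside the count's margin of 2.8 kcal/mol. By the class's rule the estimate is -0.3 kcal/mol plus 2.2 kcal/mol, or 1.9 kcal/mol: a gap of 0.2 kcal/mol to the computed 1.7 kcal/mol, inside that rule's margin of 0.5 kcal/mol; the nearer estimate is the class's. On the same geometries the more reliable ωB97M-V/def2-TZVP gives this step an electronic reaction energy of -6.1 kcal/mol. In free energy that makes -4.1 kcal/mol, which is downhill, not uphill.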